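What has to happen to the bonds in `[N-:7]=[N+:2]=[O:3].C[C:4]#[C:1]c1ccccc1Cl>>C[c:4]1[o:3][n:2][n:7][c:1]1-c1ccccc1Cl`, and how high is the barrier?

Two bonds have to be made, O3-C4 and N7-C1. The step drawn here, read from left to right, is a 1,3-dipolar cycloaddition of nitrous oxide to an alkyne. Nothing has to be broken outright: every atom of both molecules ends up in the product. Nitrous oxide, `[N-:7]=[N+:2]=[O:3]`, is a chain of three atoms, with N7 at one end, N2 in the middle and O3 at the other end. N7 carries the formal negative charge, N2 carries the formal positive charge, and O3 is formally neutral. The alkyne, `C[C:4]#[C:1]c1ccccc1Cl`, has C4 and C1 as the two ends of its triple bond. C4 carries a methyl group. C1 carries a phenyl ring with a chlorine on the ring carbon next to the point of attachment. The product, `C[c:4]1[o:3][n:2][n:7][c:1]1-c1ccccc1Cl`, is new in its ring of five atoms, C4, O3, N2, N7 and C1, and it has no formal charges. C4-C1, a triple bond in the alkyne, is now one of the ring bonds. C4 bears the methyl group and O3, and C1 bears the chlorophenyl group and N7.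

Barriers from the separated molecules, in electronic energy, in the gas phase, on geometries optimised at B3LYP-D3(BJ)/def2-SVP. This step's barrier reads 33.7 kcal/mol at M06-2X/def2-TZVP and 29.9 kcal/mol at ωB97M-V/def2-TZVP, a move by -3.8 kcal/mol. Computed alike, 119 steps of its class show a median move of -3.2 kcal/mol; eight of ten are found in the span from -3.5 kcal/mol to -3.0 kcal/mol: this step lies under the lower end of that span. For a next step of this class computed alike, add the class's median to its barrier at M06-2X/def2-TZVP and allow 0.3 kcal/mol either way for the barrier at ωB97M-V/def2-TZVP: it held in eight of ten or more of these steps. This step's own barriers, 33.7 kcal/mol at M06-2X/def2-TZVP and 29.9 kcal/mol at ωB97M-V/def2-TZVP, differ by 3.8 kcal/mol; counting the median in, the sum is 30.5 kcal/mol, the distance 0.6 kcal/mol: outside the allowance. The 119 steps counted include this step.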